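`C[C:7]#[N+:2][CH2-:8].CCC/[CH:5]=[CH:4]/C>>CCC[C@@H:5]1[CH2:8][N:2]=[C:7](C)[C@H:4]1C`

`C[C:7]#[N+:2][CH2-:8].C/[CH:4]=[CH:5]/CC#N>>C[C:7]1=[N:2][CH2:8][C@@H:5](CC#N)[C@@H:4]1C`

As drawn, from left to right, either reaction is a 1,3-dipolar cycloaddition of a nitrile ylide to an alkene.

The single change between the two structures lies on C5: the propyl member carries a propyl chain there, and the cyanomethyl member carries a methylene that links C5 to a cyano group. The rest of the two drawings is common to both. The ylide is the same molecule in each case, with a methyl group on C7, a formally positive N2 at its centre, and a formally negative methylene carbon, C8, at its end; a carbon-nitrogen triple bond joins the methyl-bearing carbon to the central nitrogen. In the alkene, C4 and C5 are the double-bonded carbons, and C4 bears a methyl group in each member. Two bonds form in the same step: C7-C4 and C8-C5. C4-C5 drops to a single bond. The varied group stands on a carbon of one of the new bonds. Each product is a five-membered ring of one nitrogen and four carbon atoms, with a carbon-nitrogen double bond in the ring. There, C7 bears its methyl group, C8 is a methylene between N2 and C5, and C4 bears its methyl group.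

Which barrier is the lower is said only for gaps over 1.0 kcal/mol; the numbers compared are electronic energies in the gas phase; both levels use one set of geometries, optimised at B3LYP-D3(BJ)/def2-SVP; both members' barriers are counted from the separated molecules.

The propyl member's barrier stands at 6.1 kcal/mol and the cyanomethyl member's at 2.7 kcal/mol at B3LYP-D3(BJ)/def2-SVP; the cyanomethyl member's is the lower by 3.4 kcal/mol.

At B3LYP-D3(BJ)/def2-TZVP the calculation gives 7.8 kcal/mol for the propyl member and 4.7 kcal/mol for the cyanomethyl member, a gap of 3.1 kcal/mol with the cyanomethyl member as the lower.

Going from B3LYP-D3(BJ)/def2-SVP to B3LYP-D3(BJ)/def2-TZVP, the barrier of the propyl member moves by +1.7 kcal/mol, that of the cyanomethyl member by +2.0 kcal/mol; with its sign, as the cyanomethyl member's barrier less the propyl member's, the gap reads -3.4 kcal/mol and then -3.1 kcal/mol: a move of 0.3 kcal/mol.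

Among 128 counted pairs that 130 reactions of the class form, 2.0 kcal/mol is the median size of a barrier's move and 0.2 kcal/mol that of a gap's; eight of ten gaps move by 0.5 kcal/mol or less; the order that is called at B3LYP-D3(BJ)/def2-SVP, in 94 pairs, stands at B3LYP-D3(BJ)/def2-TZVP in 92, is turned round in none and is too close to call in 2; this pair is one of those counted.

Should a further pair of this class come up, the estimate of the gap at B3LYP-D3(BJ)/def2-TZVP is the gap at B3LYP-D3(BJ)/def2-SVP, to within 0.5 kcal/mol in eight cases of ten; a single barrier is another matter: its median move, 2.0 kcal/mol, is at least twice the gap's, 0.2 kcal/mol; the 0.5 kcal/mol comes from the spread of the gaps' moves and says nothing of the error of either level.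

For this pair the gap's move is 0.3 kcal/mol: within the 0.5 kcal/mol that covers eight cases of ten; the order of the two holds, with the cyanomethyl member the lower at B3LYP-D3(BJ)/def2-SVP as at B3LYP-D3(BJ)/def2-TZVP.

How often such an estimate holds was counted on some computed cases of the class; for further cases it may hold less often.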